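The reactant end of the path holds two molecules, each still with its own bonding, and the change as drawn is `COC(=O)C[N+:5](=[CH2:7])[O-:3].CO[C:2](C)=[CH2:8]>>COC(=O)C[N:5]1[CH2:7][C@@:2](C)(OC)[CH2:8][O:3]1`. As drawn, from left to right, this step is a 1,3-dipolar cycloaddition of a nitrone to an alkene. The nitrone carries a formal positive charge on N5 and a formal negative charge on O3. N5 is double-bonded to the methylene carbon C7, singly bonded to O3, and singly bonded to a second methylene carbon that bears the methyl ester group. That ester arm lies outside the labelled atoms and keeps all its bonds in the drawing. The alkene has a double bond between C2 and the terminal methylene carbon C8, and C2 also bears a methyl group and a methoxy group. The reacting ends are thus C7 and O3 on one side, C2 and C8 on the other.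

Bonds are followed here by length and by number, and by bond order is meant the Wiberg bond order in the IAO basis. As drawn, two new bonds close the ring: C7-C2 forms between the methylene carbon of the nitrone and the substituted alkene carbon, and O3-C8 forms between the oxygen and the terminal alkene carbon. In the same step, C7-N5 drops to a single bond and C2-C8 drops to a single bond. The drawn product carries a five-membered ring made of N5, C7, C2, C8 and O3, with N5 and O3 now neutral and joined to each other, and with C2 as a stereocentre holding the methyl and methoxy groups. The transition state on this path is the exo one, with the methyl group as the reference.

Unless something else is named, barriers are counted from the complex of the two partners and given in electronic energy, in the gas phase, at B3LYP-D3(BJ)/def2-SVP. Where on the path does the transition state lie? The transition state lies at 48% of the stretch of the path in which the bonds change. The atoms to watch there are C7 and C2, and O3 and C8: the point at 48% of the stretch of the path in which the bonds change has an electronic energy at B3LYP-D3(BJ)/def2-SVP in the gas phase of 24.2 kcal/mol above the complex of the two partners, with 2.10 Å for C7-C2 (bond order 0.42), 2.14 Å for O3-C8 (0.36). How high is the barrier of the step? The calculation finds a barrier of 24.2 kcal/mol at B3LYP-D3(BJ)/def2-SVP in the gas phase, in electronic energy, above the complex of the two partners. Right beside it stands a barrier of 27.7 kcal/mol at ωB97M-V/def2-TZVP//B3LYP-D3(BJ)/def2-SVP in the gas phase, in electronic energy, above the complex of the two partners. How far have the two forming bonds come at the transition state? The two forming bonds have made 41% of their change in bond order at the transition state, on average: by that measure (under 40% early, over 60% late) it is central; where it lies on the way, in per cent of the stretch, is another measure. For the step as a whole, along the path the bonds change in one stage.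

Past the saddle point, the same atoms C7, C2, O3 and C8 come back into view: the point at 99% of the stretch of the path in which the bonds change has an electronic energy at B3LYP-D3(BJ)/def2-SVP in the gas phase of 7.6 kcal/mol below the complex of the two partners, with 1.59 Å for C7-C2 (bond order 0.93), 1.59 Å for O3-C8 (0.88). From the point at 99% of that stretch the energy has 8.4 kcal/mol yet to fall to the minimum at the product end of the path. The step has a reaction energy of -16.0 kcal/mol at B3LYP-D3(BJ)/def2-SVP in the gas phase, in electronic energy, between the minima at the two ends of the path.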